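`COC[N+:6]([B-:1](C)(C)[CH2:7][CH:9]=[CH2:5])=[CH2:8]`

The ring of six atoms in which the bonds change runs from B1 through C7, C9, C5 and C8 to N6 and back to B1, in the reaction `COC[N+:6]([B-:1](C)(C)[CH2:7][CH:9]=[CH2:5])=[CH2:8]>>COC[N:6]([B:1](C)C)[CH2:8][CH2:5][CH:9]=[CH2:7]`. The step drawn here, read from left to right, is a transfer of the allyl group from boron to the imine carbon within the adduct of an allylborane with an imine, over a ring of six, giving an aminoborane. In the reactant, boron carries a formal negative charge, two methyl groups and the allyl group, which is bonded to it through the methylene carbon C7. Nitrogen carries a formal positive charge, the methoxymethyl group and a double bond to the methylene carbon C8. At the other end of the allyl group, C5 is doubly bonded to C9. As drawn, C5-C8 forms and C7-B1 breaks. In the same step, C9-C7 rises to a double bond, C5-C9 drops to a single bond, and N6-C8 drops to a single bond. Both formal charges are gone in the product, and boron keeps its two methyl groups and its bond to nitrogen.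

How high is the saddle point between these two structures? What becomes of that height when the bare electronic energy gives way to the other kinds of energy, one after the other? And where does the product lie relative to the reactant?

For all that comes next, barriers are counted from the reactant at its lowest located minimum; unless something else is named they are given in electronic energy, in the gas phase, at ωB97M-V/def2-TZVP//B3LYP-D3(BJ)/def2-SVP. At the saddle point, the six ring atoms lie roughly as in the boat form of cyclohexane, not as in its chair form. To reach it, the step has to cross an 11.5 kcal/mol barrier in electronic energy above the reactant at its lowest located minimum at ωB97M-V/def2-TZVP//B3LYP-D3(BJ)/def2-SVP in the gas phase.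

The zero-point energy of the vibrations is the next term, and with it the step has an 11.3 kcal/mol barrier in electronic energy with zero-point energy above the reactant at its lowest located minimum at ωB97M-V/def2-TZVP//B3LYP-D3(BJ)/def2-SVP in the gas phase. Going from electronic energy to electronic energy with zero-point energy at B3LYP-D3(BJ)/def2-SVP in the gas phase moves the barrier, counted from the reactant at its lowest located minimum, by 0.2 kcal/mol, which counts as about the same. Enthalpy is the next kind of energy, and here the calculation arrives at a 10.8 kcal/mol barrier in enthalpy above the reactant at its lowest located minimum at ωB97M-V/def2-TZVP//B3LYP-D3(BJ)/def2-SVP in the gas phase. Going from electronic energy to enthalpy at B3LYP-D3(BJ)/def2-SVP in the gas phase moves the barrier, counted from the reactant at its lowest located minimum, by 0.7 kcal/mol, which counts as about the same.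

The free energy of activation is the Gibbs energy of the transition state minus that of the reactant, at a stated temperature and standard state. With harmonic vibrations, the step has an 11.9 kcal/mol barrier in free energy (harmonic, 1 atm) above the reactant at its lowest located minimum at ωB97M-V/def2-TZVP//B3LYP-D3(BJ)/def2-SVP in the gas phase. Going from electronic energy to free energy (harmonic, 1 atm) at B3LYP-D3(BJ)/def2-SVP in the gas phase moves the barrier, counted from the reactant at its lowest located minimum, by 0.4 kcal/mol, which counts as about the same. The treatment of the low modes is the next choice, and the version after Grimme gives an 11.9 kcal/mol barrier in free energy (low modes after Grimme, 1 atm) above the reactant at its lowest located minimum at ωB97M-V/def2-TZVP//B3LYP-D3(BJ)/def2-SVP in the gas phase.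

The standard state remains. The harmonic treatment now gives an 11.9 kcal/mol barrier in free energy (harmonic, 1 M) above the reactant at its lowest located minimum at ωB97M-V/def2-TZVP//B3LYP-D3(BJ)/def2-SVP in the gas phase. With the low modes after Grimme, the same saddle point has an 11.9 kcal/mol barrier in free energy (low modes after Grimme, 1 M) above the reactant at its lowest located minimum at ωB97M-V/def2-TZVP//B3LYP-D3(BJ)/def2-SVP in the gas phase.

The path ends at the aminoborane `C=CCCN(COC)B(C)C`. The geometry method gives a reaction energy of -32.3 kcal/mol in electronic energy between the minima at the two ends of the path at B3LYP-D3(BJ)/def2-SVP in the gas phase. The step has a reaction energy of -32.1 kcal/mol in electronic energy between the minima at the two ends of the path at ωB97M-V/def2-TZVP//B3LYP-D3(BJ)/def2-SVP in the gas phase.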